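The trifluoromethyl member: `[Cl:7][C:5][Cl:1].CC(C)(C(F)(F)F)[C:9]#[CH:4]>>CC(C)(C(F)(F)F)[C:9]1=[CH:4][C:5]1([Cl:7])[Cl:1]`

The cyclobutyl member: `[Cl:7][C:5][Cl:1].CC(C)(C1CCC1)[C:9]#[CH:4]>>CC(C)(C1CCC1)[C:9]1=[CH:4][C:5]1([Cl:7])[Cl:1]`

Taken from left to right as drawn, the one reaction is an addition of a singlet carbene to an alkyne (a cyclopropene forms) and so is the other.

One group separates the two reactions: the trifluoromethyl member carries a trifluoromethyl group where the cyclobutyl member carries a cyclobutyl group, a four-membered carbon ring joined through one of its carbons. On the left-hand side of each stand two molecules. One is the carbene, whose carbon C5 bears the two chlorines Cl7 and Cl1. The other is an alkyne with a triple bond between C4 and C9; C4 is the end of the chain and carries a hydrogen. C9 is joined to a carbon with two methyl groups and the changed group on it. The right-hand side of each is one molecule, a cyclopropene, with a three-membered ring. C5, with its chlorines, closes that ring with C4 and C9. Two new bonds stand there that the left-hand side lacks, C5-C4 and C5-C9. One of the bonds between C4 and C9 is gone: the triple bond of the left-hand side is a double bond on the right. The changed group sits on neither C4, C5 nor C9, nor next to one of them. It stands further off, on both sides: the carbon with the two methyl groups lies between it and C9.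

The four numbers rest on the structures optimised at B3LYP-D3(BJ)/def2-SVP, on which the harmonic frequencies are computed at the same level; right-hand side less left-hand side, taken between the separate, relaxed molecules of the two sides: that is either member's reaction energy; lower means more negative or less positive, and a lower member is named only where the two differ by more than 1.0 kcal/mol; the level B3LYP-D3(BJ)/def2-SVP and the gas phase are common to the four reaction energies; in the free energies the temperature is 298.15 K and each molecule is an ideal gas at 1 atm; a product that is one molecule has less free motion than the two reactants had, and only the free energy counts that loss of entropy.

In electronic energy, -74.4 kcal/mol is computed as the reaction energy of the trifluoromethyl member, -75.7 kcal/mol as that of the cyclobutyl member; the two differ by 1.3 kcal/mol, with the cyclobutyl member the lower.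

For the reaction energy in free energy the calculation returns -59.0 kcal/mol for the trifluoromethyl member and -59.2 kcal/mol for the cyclobutyl member, 0.2 kcal/mol from each other: no lower member is named.

The difference, the cyclobutyl member's reaction energy less the trifluoromethyl member's, is itself a reaction energy: that of a formal exchange, the cyclobutyl member's reaction run forwards and the trifluoromethyl member's run backwards.

On going from electronic energy to free energy the reaction energy of the trifluoromethyl member shifts by +15.4 kcal/mol, the one of the cyclobutyl member by +16.5 kcal/mol; the difference reads -1.3 kcal/mol in electronic energy and -0.2 kcal/mol in free energy and so changes by 1.1 kcal/mol.

In this class, where 177 pairs of 135 reactions are counted, one reaction energy shifts by 15.8 kcal/mol and a pair's difference by 0.5 kcal/mol (median sizes); in eight pairs out of ten the difference changes by 1.0 kcal/mol at most; 79 pairs can be ranked in electronic energy, and in free energy the ranking is unchanged in 53, reversed in none and lost, as too close, in 26; this pair is part of that count.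

Given a further pair from this class, the difference in free energy can be put equal to the one in electronic energy, a rule that is off by 1.0 kcal/mol or less eight times out of ten; in 53 of the 79 ranked pairs the lower member stays the same; one reaction energy alone shifts by 15.8 kcal/mol in the median, at least double the 0.5 kcal/mol of a difference; whether the harmonic treatment is right in itself, these counts do not say.

This pair's own difference changes by 1.1 kcal/mol between the two settings, outside the rule's 1.0 kcal/mol; and a ranking is possible in electronic energy (the cyclobutyl member lower) but not in free energy.

How often such an estimate holds was counted on some computed cases of the class; for further cases it may hold less often.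

The electronic reaction energies are better taken from ωB97M-V/def2-TZVP, which on the same geometries gives -68.4 kcal/mol for the trifluoromethyl member and -68.6 kcal/mol for the cyclobutyl member. By those values the two reaction energies are too close to rank.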